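For the step `FC(F)(F)c1ccc(-c2cc[n:1]cc2)cc1.[CH2:9]1[O:6][O:7]1>>FC(F)(F)c1ccc(-c2cc[n+:1]([O-:6])cc2)cc1.[CH2:9]=[O:7]`, what barrier and what reaction energy do four levels of theory give on one set of structures?

N1-O6 has to form, and O6-O7 and O6-C9 have to break. O7-C9 rises to a double bond. In the drawing, O6 starts in the three-membered ring of `[CH2:9]1[O:6][O:7]1`, bonded to C9 and O7, and ends on N1 of the pyridine ring; in `[O-:6][n+:1]1ccc(-c2ccc(C(F)(F)F)cc2)cc1`, N1 carries a formal plus charge and O6 a formal minus charge. What remains of the three-membered ring is `C=O`. The step drawn here, read from left to right, is an oxidation of a pyridine at nitrogen to its N-oxide by a dioxirane.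

The saddle point and the minima on both sides were optimised at B3LYP-D3(BJ)/def2-SVP, and every other level here is a single point on those structures. How high is the barrier, and what is the reaction energy? Throughout, energies are given in electronic energy at B3LYP-D3(BJ)/def2-SVP in the gas phase and a barrier is counted from the separated molecules, unless something else is named. The calculation finds a barrier of 10.6 kcal/mol in electronic energy above the separated molecules at B3LYP-D3(BJ)/def2-SVP in the gas phase. Beside it stands a reaction energy that comes to -34.9 kcal/mol in electronic energy between the separate, relaxed molecules of the two sides at B3LYP-D3(BJ)/def2-SVP in the gas phase.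

What do the other levels give on the same structures? The next two levels share a functional and differ in basis set. The first of them gives a barrier of 24.7 kcal/mol in electronic energy above the separated molecules at M06-2X/6-31G(d)//B3LYP-D3(BJ)/def2-SVP in the gas phase. For the reaction, the same single point yields a reaction energy that comes to -24.4 kcal/mol in electronic energy between the separate, relaxed molecules of the two sides at M06-2X/6-31G(d)//B3LYP-D3(BJ)/def2-SVP in the gas phase. As for the shift, going from B3LYP-D3(BJ)/def2-SVP to M06-2X/6-31G(d)//B3LYP-D3(BJ)/def2-SVP, in electronic energy in the gas phase, raises the barrier, counted from the separated molecules, by 14.1 kcal/mol.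

The second of them gives a barrier of 24.7 kcal/mol in electronic energy above the separated molecules at M06-2X/def2-TZVP//B3LYP-D3(BJ)/def2-SVP in the gas phase. Its single point on the reaction yields a reaction energy that comes to -26.9 kcal/mol in electronic energy between the separate, relaxed molecules of the two sides at M06-2X/def2-TZVP//B3LYP-D3(BJ)/def2-SVP in the gas phase. On the shift, going from B3LYP-D3(BJ)/def2-SVP to M06-2X/def2-TZVP//B3LYP-D3(BJ)/def2-SVP, in electronic energy in the gas phase, raises the barrier, counted from the separated molecules, by 14.1 kcal/mol.

One level remains, with another functional and another basis set. It gives a barrier of 16.8 kcal/mol in electronic energy above the separated molecules at ωB97X-D/6-311+G(d,p)//B3LYP-D3(BJ)/def2-SVP in the gas phase. For the reaction it yields a reaction energy that comes to -31.9 kcal/mol in electronic energy between the separate, relaxed molecules of the two sides at ωB97X-D/6-311+G(d,p)//B3LYP-D3(BJ)/def2-SVP in the gas phase. The final shift to ask about belongs to this level. Here, going from B3LYP-D3(BJ)/def2-SVP to ωB97X-D/6-311+G(d,p)//B3LYP-D3(BJ)/def2-SVP, in electronic energy in the gas phase, raises the barrier, counted from the separated molecules, by 6.2 kcal/mol. Outside that comparison, ωB97M-V/def2-TZVP, which benchmarks usually find more accurate, gives this step a barrier of 21.3 kcal/mol and a reaction energy of -27.1 kcal/mol on the same geometries.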